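`CNC(=O)[C@:9]12C[C@H](C(N)=O)[C@H:2]([N:7]=[N:6]1)[N:5]=[N:8]2`

Notes to self, start with who sits where. C9 carries the methylamide group and is bonded to a ring methylene, to N6 and to N8. C2 carries a hydrogen and is bonded to N5 and N7, and its carbon neighbour bears the primary amide group. C9 and C2 are the bridgeheads, linked by the azo bridge N8-N5, by the azo bridge N6-N7, and by a two-carbon bridge.

The step as drawn: `CNC(=O)[C@:9]12C[C@H](C(N)=O)[C@H:2]([N:7]=[N:6]1)[N:5]=[N:8]2>>CNC(=O)[C:9]1=[N:6][N:7]=[CH:2][C@@H](C(N)=O)C1.[N:5]#[N:8]`.

The step drawn here, read from left to right, is a retro-Diels-Alder loss of dinitrogen from the bridged adduct of an azine and an alkene or allene.

Two bonds break, C9-N8 and N5-C2, and N5 and N8 leave as dinitrogen. C9-N6 and C2-N7 each rise to a double bond, N5-N8 rises to a triple bond, and N7-N6 drops to a single bond. N6 and N7 stay in what is drawn as a six-membered ring.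

The forecaster reasoned that release of so stable a small molecule should make the step strongly favourable. It expected a low barrier for that reason. The forecaster reasoned, mistakenly, that the carbonyl group on C9 could stabilize developing electron deficiency at that carbon; a carbonyl group is an electron acceptor and would destabilize it. On the forecaster's premise, C9-N8 would run ahead of N5-C2. The forecaster expected a single event with one transition state and no intermediate. With a low barrier and a strongly favourable step, the transition state should resemble the reactant and come early.

Now the path. Unless something else is named, an energy here is an electronic energy at B3LYP-D3(BJ)/def2-SVP in the gas phase and a barrier is counted from the minimum at the reactant end of the path. By bond order is meant the Wiberg bond order in the IAO basis, by charge the IAO charge.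

Look at C9-N8 and N5-C2: 1% of the way along the stretch of the path in which the bonds change, the electronic energy at B3LYP-D3(BJ)/def2-SVP in the gas phase lies 1.5 kcal/mol above the minimum at the reactant end of the path; C9-N8 measures 1.56 Å (bond order 0.87), N5-C2 measures 1.52 Å (0.91).

Where does the transition state lie? The transition state is reached at 27% of the stretch of the path in which the bonds change.

How high is that saddle point? The climb comes out as a barrier of 9.9 kcal/mol at ωB97M-V/def2-TZVP//B3LYP-D3(BJ)/def2-SVP in the gas phase, in electronic energy, above the minimum at the reactant end of the path. Beside it stands a barrier of 6.8 kcal/mol at B3LYP-D3(BJ)/def2-SVP in the gas phase, in electronic energy, above the minimum at the reactant end of the path. The blind forecast of 13.0 kcal/mol for the barrier in electronic energy above the minimum at the reactant end of the path at B3LYP-D3(BJ)/def2-SVP in the gas phase came out 6.2 kcal/mol too high.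

The blind forecast that the transition state would be early holds: early or late is judged here by the bond orders: on average the two breaking bonds have come 38% of their way at the transition state (early under 40%, late over 60%), which makes it early; the place on the way, in per cent of the stretch, is a second measure. The blind forecast that the path would run in one stage holds: the path runs in one stage.

Do C9-N8 and N5-C2 change together or one after the other? C9-N8 reaches half of its change at 32% of the stretch of the path in which the bonds change, and N5-C2 reaches half of its change at 37% of that stretch. On the sequence, the blind forecast that C9-N8 would change before N5-C2 along the path stays open: the calculation does not settle it.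

Once more to C9-N8 and N5-C2: 98% of the way along the stretch of the path in which the bonds change, the electronic energy at B3LYP-D3(BJ)/def2-SVP in the gas phase lies 23.3 kcal/mol below the minimum at the reactant end of the path; C9-N8 measures 2.47 Å (bond order 0.05), N5-C2 measures 2.44 Å (0.06).

At 98% of that stretch the path is not yet at its end: the energy there lies 17.2 kcal/mol above the minimum at the product end of the path. For the whole step the calculation gives a -40.5 kcal/mol reaction energy at B3LYP-D3(BJ)/def2-SVP in the gas phase, in electronic energy, between the minima at the two ends of the path.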